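Look at the reactant `[H]/N=[CH:1]/[C@@H:7](N)[N:4](O)[NH2:6]` and read off what sits where. C7 is the central carbon: it carries an amino group, it is bonded to the imine carbon C1, and it is bonded to N4. N4 in turn bears a hydroxyl group and the terminal amino nitrogen N6. C1 is doubly bonded to an imine nitrogen that has one hydrogen. The products are `N/[CH:7]=[N:4]\O` and `[H]/N=[CH:1]/[NH2:6]`. What must happen to get there? N6-C1 forms, C7-C1 breaks, N4-N6 breaks, and C7-N4 rises to a double bond. The reacting atoms N6, N4, C7 and C1 form a ring of four atoms at the transition state.

What would you say from the drawing alone? The forecaster reasoned that the imine carbon would be electrophilic and the free amino nitrogen a good nucleophile. It reasoned that the amino nitrogen would lean onto the imine carbon at the outset, before the carbon-carbon bond had weakened. The forecaster pictured the carbon-carbon bond stretching only after that, so the path should run as attack and then fragmentation, with no minimum in between. The transition state was expected to sit midway in overall progress. On the height, the forecaster argued that the four-membered array and the two sigma bonds to be cut would cost energy, but that the pairing of nucleophile and electrophile should ease the climb.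

Now walk the path with me. Two conventions come before anything else. On the energies: barriers are counted from the minimum at the reactant end of the path; unless something else is named they are given in electronic energy, in the gas phase, at B3LYP-D3(BJ)/def2-SVP. On the bonding: by bond order is meant the Wiberg bond order in the IAO basis, by charge the IAO charge.

Where do the three bonds stand at the reactant end of the stretch? Keep your eye on the distance from N6 to C1 and on the two bonds that are still intact: at 1% of the stretch of the path in which the bonds change the electronic energy at B3LYP-D3(BJ)/def2-SVP in the gas phase is 21.4 kcal/mol above the minimum at the reactant end of the path, with N6-C1 at 2.12 Å (bond order 0.14), C7-C1 at 1.55 Å (0.95), N4-N6 at 1.41 Å (1.04).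

From here, watch the top of the profile. How high is it? The calculation finds a barrier of 64.7 kcal/mol in electronic energy above the minimum at the reactant end of the path at B3LYP-D3(BJ)/def2-SVP in the gas phase. On the same geometries, a second functional gives a barrier of 70.5 kcal/mol in electronic energy above the minimum at the reactant end of the path at ωB97M-V/def2-TZVP//B3LYP-D3(BJ)/def2-SVP in the gas phase. As for the height, the blind forecast of 34.0 kcal/mol for the barrier in electronic energy above the minimum at the reactant end of the path at B3LYP-D3(BJ)/def2-SVP in the gas phase lies 30.7 kcal/mol under the calculated value.

Where on the stretch does that top lie? The transition state comes at 44% of the stretch of the path in which the bonds change. Concerning its position, the blind forecast that the transition state would be central holds: judged by how far the bond changes have come, the transition state is central.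

Which of the two bonds at C1 moves first? N6-C1 is half changed at 28% of the stretch of the path in which the bonds change, and C7-C1 is half changed at 63% of that stretch. On the sequence: the blind forecast that N6-C1 would change before C7-C1 along the path holds: along the path C7-C1 lags behind N6-C1. And the nitrogen-nitrogen bond against the carbon-carbon bond? Along the path N4-N6 changes before C7-C1.

Does the offset split the path into separate parts? The blind forecast that the path would run in two stages does not hold: along the path the bonds change in one stage.

Finally, go to the product end and look at the two fragments, with the amino nitrogen now sitting on the imine carbon: at 99% of the stretch of the path in which the bonds change the electronic energy at B3LYP-D3(BJ)/def2-SVP in the gas phase is 4.4 kcal/mol above the minimum at the reactant end of the path, with N6-C1 at 1.40 Å (bond order 1.11), C7-C1 at 2.53 Å (0.03), N4-N6 at 2.60 Å (0.00).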